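What can be read from `C/[N:5]=[N+:8](\C)[N-:9]C1CCC1.C[C:6]#[CH:2]>>C[N:5]1[N:8](C)[N:9](C2CCC2)[CH:2]=[C:6]1C` alone? The forecaster reasoned that N5 and N9 were the two ends of a three-nitrogen dipole, with the positive charge on the central N8.

The step drawn here, read from left to right, is a 1,3-dipolar cycloaddition of an azimine to an alkyne. Partner A is `C/[N:5]=[N+:8](\C)[N-:9]C1CCC1`, which bears N5, N8 and N9, and partner B is `[CH:2]#[C:6]C`, which bears C2 and C6.

The drawing fixes the groups. N9 bears the formal negative charge and the cyclobutyl group. N5 bears a methyl group and is double bonded to N8, which carries a methyl group of its own. In the alkyne, C2 is the terminal carbon with its hydrogen, and C6 bears the methyl group. Two bonds form, N5-C6 and N9-C2, the N5-N8 double bond becomes single, and a five-membered ring closes with a double bond between C2 and C6.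

What would someone holding only these structures say about the two new bonds? The forecaster reasoned that the nucleophilic N9 should lead the attack. It expected N9 to pair with C2, the less substituted end of the alkyne. It concluded that N9-C2 should be the shorter forming bond at the transition state and that N5-C6 should be the longer one.

How high should the climb from the complex be? The forecaster judged the azimine a high-energy and weakly delocalized dipole. It mistakenly thought the alkyne a good acceptor of the dipole's electron density, though this unactivated alkyne is a poor one. On the forecaster's view, the barrier should then be lower than for more stabilized dipoles.

And where on the path should the transition state stand? The forecaster reasoned that making two strong sigma bonds from two weaker pi bonds should release much energy. Relief of the dipole's charge separation should add to that. The transition state should then lie early, with long forming bonds and a largely intact alkyne.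

Each of these claims needs its own test. What kind of path joins the two ends? The path runs in one stage, and the saddle point on it has a single imaginary frequency of 369i cm-1.

The distances are the plainest thing to check. The optimised structure has N9-C2 measuring 2.10 Å at the transition state. The forecast of 2.15 Å for N9-C2 is 0.05 Å longer than the calculated value and counts as a hit. For the other new bond it has N5-C6 measuring 2.22 Å. The forecast of 2.35 Å for N5-C6 is 0.13 Å longer than the calculated value and counts as a hit. N9-C2 at the transition state, 2.10 Å, is shorter than N5-C6, 2.22 Å. The finished ring supplies the yardstick, with N5-C6 measuring 1.42 Å at the product end of the path and N9-C2 measuring 1.42 Å.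

Which motion carries the system across the saddle? N5-C6 makes up 52% of the stretching of the two forming bonds in the imaginary mode, and N9-C2 makes up 48% of the stretching of the two forming bonds in the imaginary mode.

A distance is still only a distance, and the bonding has to be asked about separately. By bond order is meant the Wiberg bond order in the IAO basis, by charge the IAO charge, at B3LYP-D3(BJ)/def2-SVP. In the calculation, the saddle point has a bond order of 0.31 for N5-C6 at the transition state and a bond order of 0.36 for N9-C2. How far have these bonds come? N5-C6 has made 29% of its change in bond order, and N9-C2 has made 34% of its change in bond order. The two forming bonds have made 32% of their change in bond order on average, and the pair shows a synchronicity of 0.93 at the transition state. What of the bonds already present? The computed structure has a bond order of 2.47 for C6-C2 at the transition state, beside a bond order of 1.30 for N5-N8 and a bond order of 1.29 for N8-N9. On the look of the saddle point, the blind forecast that the transition state would be early holds: this is an early transition state.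

Has charge crossed between the partners by this stage? Partner A has given up 0.05 e of charge at the transition state, and partner B has taken up 0.05 e of charge at the transition state. Which orbital pair stands closer before the partners meet? The gap from the HOMO of partner A to the LUMO of partner B at B3LYP-D3(BJ)/def2-SVP, 6.6 eV, and the gap from the HOMO of partner B to the LUMO of partner A at B3LYP-D3(BJ)/def2-SVP, 6.5 eV, are about the same.

That leaves the energies, and their convention has to be fixed beforehand: unless something else is named, barriers are counted from the complex of the two partners and given in electronic energy, in the gas phase, at B3LYP-D3(BJ)/def2-TZVP//B3LYP-D3(BJ)/def2-SVP. The two ends of the path are separated by a reaction energy of -37.9 kcal/mol between the minima at the two ends of the path, in electronic energy at B3LYP-D3(BJ)/def2-TZVP//B3LYP-D3(BJ)/def2-SVP in the gas phase. And the climb itself? It comes out as a 20.0 kcal/mol barrier above the complex of the two partners, in electronic energy at B3LYP-D3(BJ)/def2-TZVP//B3LYP-D3(BJ)/def2-SVP in the gas phase. The blind forecast of 12.0 kcal/mol for the barrier in electronic energy above the complex of the two partners at B3LYP-D3(BJ)/def2-TZVP//B3LYP-D3(BJ)/def2-SVP in the gas phase lies 8.0 kcal/mol under the calculated value.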